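`O[CH3:4].C/[CH:9]=[CH:1]\[NH2:5]`

The forecaster thought of one cyclic group transfer in which C4, H4, H5, N5, C1 and C9 would close a ring of six atoms. Partner A is `[CH3:4]O`, which bears C4 and H4, and partner B is `C/[CH:9]=[CH:1]\[NH2:5]`, which bears C1, N5, H5 and C9.

What must happen to the drawn structures? C4 carries a hydroxyl group and three hydrogens, H4 among them. N5 carries two hydrogens, H5 among them, and stands on C1. C1 is double-bonded to C9, and C9 bears a methyl group. Two bonds form, H4-H5 and C4-C9, and two break, C4-H4 and N5-H5. C1-C9 drops to a single bond and N5-C1 rises to a double bond. The two hydrogens leave as dihydrogen.

What should such a step cost? The forecaster reasoned that couplings which eject dihydrogen would be hard. It thought the hydroxyl group would activate C4-H4 only weakly. It judged N5-H5 to be a strong bond. The lone pair on N5 should make C9 nucleophilic and C1 willing to become an imine carbon, and that should help the electrons reorganise. Yet the ring would have to bend two hydrogens toward each other, and a new carbon-carbon bond would have to form in the same motion.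

How should the transition state look? The forecaster expected the overall exchange of bonds to be uphill, so the transition state should resemble the product side. It reasoned that H4-H5 would be close to formed and that C4-H4 would be strongly stretched. The forecaster concluded that the transition state would be late, and it guessed a value each for the barrier, for C4-H4 and for H4-H5.

Now the calculation takes over. Unless something else is named, an energy here is an electronic energy at ωB97M-V/def2-TZVP on geometries from B3LYP-D3(BJ)/def2-SVP in the gas phase, and a barrier is counted from the complex of the two partners.

Which pair of frontier orbitals lies closer? The gap from the HOMO of partner B to the LUMO of partner A at B3LYP-D3(BJ)/def2-SVP, 6.7 eV, is smaller than the gap from the HOMO of partner A to the LUMO of partner B at B3LYP-D3(BJ)/def2-SVP, 8.5 eV.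

What does it take to bring the two partners into that ring? The electronic distortion energy of partner A at B3LYP-D3(BJ)/def2-SVP in the gas phase, 72.3 kcal/mol, is larger than that of partner B, 39.8 kcal/mol. Set against this comes an electronic interaction energy of -31.7 kcal/mol between the two distorted partners at the transition state at B3LYP-D3(BJ)/def2-SVP in the gas phase. The 72.3 kcal/mol of electronic energy to distort partner A, the 39.8 kcal/mol of electronic energy to distort partner B and the electronic interaction energy of -31.7 kcal/mol between them add up to the barrier of 80.4 kcal/mol in electronic energy above the separated molecules at B3LYP-D3(BJ)/def2-SVP in the gas phase.

How high is the climb, then, on the energies named at the outset? The calculation finds a barrier in electronic energy above the complex of the two partners at ωB97M-V/def2-TZVP//B3LYP-D3(BJ)/def2-SVP in the gas phase that comes to 94.1 kcal/mol. The blind forecast of 62.0 kcal/mol for the barrier in electronic energy above the complex of the two partners at ωB97M-V/def2-TZVP//B3LYP-D3(BJ)/def2-SVP in the gas phase was 32.1 kcal/mol too low.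

What does the whole exchange of bonds cost? The two ends of the climb are separated by a 5.5 kcal/mol reaction energy in electronic energy between the minima at the two ends of the path at ωB97M-V/def2-TZVP//B3LYP-D3(BJ)/def2-SVP in the gas phase.

What happens to the pair of hydrogens? The optimised structures have H4-H5 measuring 0.77 Å at the product end of the path and H4-H5 measuring 0.97 Å at the transition state. The forecast of 0.95 Å for H4-H5 was 0.02 Å too short, which counts as a hit.

And the carbon that gives up its hydrogen? Here the path has C4-H4 measuring 1.11 Å at the reactant end of the path and C4-H4 measuring 1.71 Å at the transition state. The forecast of 1.55 Å for C4-H4 was 0.16 Å too short.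

What of the two remaining bonds of the ring? The same structure holds C4-C9 measuring 2.30 Å and N5-H5 measuring 1.32 Å.

How do the bonds look in terms of electrons shared? The bond orders are of Wiberg's kind, in the IAO basis, at B3LYP-D3(BJ)/def2-SVP. The structure carries an H4-H5 bond order of 0.48 at the transition state, a C4-C9 bond order of 0.38 and a C4-H4 bond order of 0.32. Beside them stands an N5-H5 bond order of 0.44. Along the chain of C9, C1 and N5 stand a C1-C9 bond order of 1.43 and an N5-C1 bond order of 1.44.

Where, then, does the transition state lie between the two ends? C4-H4 stands at 66% of its change in bond order, while C4-C9 stands at 39% of its change in bond order. C4-H4 is further along than C4-C9 at the transition state. N5-H5 stands at 52% of its change in bond order at the transition state, and H4-H5 stands at 48% of its change in bond order. At the transition state, N5-H5 and H4-H5 are about equally far along. On average the four forming and breaking bonds stand at 51% of their change in bond order at the transition state. On its position along the path, the blind forecast that the transition state would be late does not hold: the transition state is central.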